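The forecaster could see the structures and the bonds that change. It could see no energy and no distance. I begin where it began. The reaction as drawn is `O=C(Nc1c(N)c(cnc1)[C@@]([NH+:1]1CCCC1)([O-:7])OCC(F)(F)F)CC(C)(NC(=O)[C@@H](C1CCCCC1)N)C.c1cc[nH:5][c:2](=[O:8])c1>>C1CC[N:1](C1)[C@@](OCC(F)(F)F)([OH:7])c1c(N)c(NC(CC(NC([C@@H](C2CCCCC2)N)=O)(C)C)=O)cnc1.[OH:8][c:2]1cccc[n:5]1`. The step is a proton relay through 2-pyridone which converts a zwitterionic tetrahedral adduct into the neutral one.

I read the left side first. N1 carries H1 and a positive formal charge. O7 carries a negative formal charge. Both atoms are bonded to one carbon, which also bears the trifluoroethoxy group and a pyridine ring. In the pyridone, N5 carries H5 and C2 carries O8. On the right side, the former H5 is on O7 and the former H1 is on O8. Two bonds form, O7-H5 and H1-O8. Two bonds break, N1-H1 and N5-H5. O8-C2 falls to a single bond. I commit to that list.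

Now the forecaster's reasoning, as I retell it. It argued that separated charges on one carbon should be very costly in the gas phase. It reasoned that the reactant minimum should exist only through two weak contacts that steady those charges. It expected a shallow well, and it expected the barrier to reflect that shallow well. It judged that neutralising the charges should release much energy, even after paying for what it mistook for the less favoured tautomer; in the gas phase the hydroxypyridine is in fact slightly more stable than the pyridone. It reasoned that such a strongly downhill step should keep H1 closer to N1 than to O8 in the transition structure. N1-H1 should be clearly stretched from its ordinary length, and the forming H1-O8 contact should be much shorter than a normal weak contact of its kind.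

Now the calculation. The neural network potential OrbMol v2 yielded both energies and geometries. I note that gas-phase electronic energy is meant, counted from the starting minimum; at the reactant end the molecules lie together as one complex.

How high is the climb? The calculation shows a 4.7 kcal/mol barrier. The blind forecast of 2.5 kcal/mol for the barrier lies 2.2 kcal/mol under the calculated value. Next comes a reaction energy of -0.6 kcal/mol, from start to end of the path, the products lying together as one complex. At this level, and from complex to complex, the step releases less energy than the forecaster expected. The barrier is counted from a single arrangement and conformer of the partners, and a lower one is not ruled out.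

I turn to the geometry, and I take H5 first. The reactant has an N5-H5 length of 1.05 Å in the path's first minimum. The saddle point has N5-H5 measuring 1.35 Å at the transition state and an O7-H5 distance of 1.15 Å at the transition state. The product has O7-H5 at 0.99 Å in the path's last minimum. The bond orders are of Wiberg's kind, taken from GFN2-xTB. For H5, the saddle point shows N5-H5 with a bond order of 0.37 in the transition state and O7-H5 with a bond order of 0.50. In the pyridone ring it shows O8-C2 with a bond order of 1.38.

Where does H1 stand? The reactant has N1-H1 measuring 1.04 Å at the reactant end of the path. The optimised saddle point shows N1-H1 at 1.09 Å at the saddle point. The guess of 1.20 Å for N1-H1 is 0.11 Å longer than the calculated value. The same bond shows N1-H1 with a bond order of 0.71.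

That leaves the bond that H1 makes to O8. The product has an H1-O8 separation of 1.00 Å at the path's end. The saddle point has H1-O8 with a bond order of 0.18 in the transition state and an H1-O8 distance of 1.51 Å at the transition state. The guess of 1.32 Å for H1-O8 is 0.19 Å shorter than the calculated value. The potential stands in for ωB97M-V with def2-TZVPD. To agree with DFT on like steps, the energy of the saddle point was lowered by three tenths of a kcal/mol. Zero-point energy is not part of the electronic energies, and a hydrogen moves in this step. A hydrogen bond that is not drawn joins a hydrogen on nitrogen of the substrate to O7 at all three points.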